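How high is the barrier of the step `C[B:5](C)[CH2:2][C:3](C(F)F)=[O:8]>>C[B:5](C)[O:8][C:3](C(F)F)=[CH2:2]`, and on which kind of energy does the quoted number depend? Boron B5 carries two methyl groups and sits on the methylene carbon C2. C2 is bonded to the carbonyl carbon C3, and C3 bears the difluoromethyl group and the oxygen O8. The step drawn here, read from left to right, is a 1,3-shift of boron from carbon to oxygen in an alpha-boryl ketone. As drawn, B5-O8 forms and B5-C2 breaks, C2-C3 rises to a double bond and C3-O8 drops to a single bond.

From these structures one would expect O8 to approach the empty orbital on B5. The forecaster reasoned that an electrophilic boron and a nucleophilic oxygen kept close by the backbone should make the migration easy. The forecaster argued that the difluoromethyl group should make O8 somewhat less donating and raise the barrier slightly. The forecaster reasoned that a boron-oxygen bond should be substantially stronger than a boron-carbon bond owing to pi donation from oxygen into the empty boron orbital. Trading the carbon-oxygen double bond for a carbon-carbon double bond plus a carbon-oxygen single bond was thought to be roughly neutral to mildly unfavorable. The difluoromethyl group was thought to destabilise the new double bond slightly. The product should end below the reactant.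

Barriers are counted from the reactant at its lowest located minimum; unless something else is named they are given in electronic energy, in the gas phase, at ωB97M-V/def2-TZVP//B3LYP-D3(BJ)/def2-SVP. The calculation gives a 14.5 kcal/mol barrier in electronic energy above the reactant at its lowest located minimum at ωB97M-V/def2-TZVP//B3LYP-D3(BJ)/def2-SVP in the gas phase. On the height of the climb, the blind forecast of 12.0 kcal/mol for the barrier in electronic energy above the reactant at its lowest located minimum at ωB97M-V/def2-TZVP//B3LYP-D3(BJ)/def2-SVP in the gas phase lies 2.5 kcal/mol under the calculated value.

Zero-point energy brings a 14.3 kcal/mol barrier in electronic energy with zero-point energy above the reactant at its lowest located minimum at ωB97M-V/def2-TZVP//B3LYP-D3(BJ)/def2-SVP in the gas phase. Enthalpy comes with a 13.6 kcal/mol barrier in enthalpy above the reactant at its lowest located minimum at ωB97M-V/def2-TZVP//B3LYP-D3(BJ)/def2-SVP in the gas phase. In free energy the saddle point stands at a 16.0 kcal/mol barrier in free energy (harmonic, 1 atm) above the reactant at its lowest located minimum at ωB97M-V/def2-TZVP//B3LYP-D3(BJ)/def2-SVP in the gas phase. Treating the low modes separately gives a 15.3 kcal/mol barrier in free energy (low modes after Grimme, 1 atm) above the reactant at its lowest located minimum at ωB97M-V/def2-TZVP//B3LYP-D3(BJ)/def2-SVP in the gas phase. A standard state names the reference to which each species is referred when its free energy is quoted, and for dissolved species that reference is a fixed concentration. Referred to such a concentration, the calculation has a 16.0 kcal/mol barrier in free energy (harmonic, 1 M) above the reactant at its lowest located minimum at ωB97M-V/def2-TZVP//B3LYP-D3(BJ)/def2-SVP in the gas phase and a 15.3 kcal/mol barrier in free energy (low modes after Grimme, 1 M) above the reactant at its lowest located minimum at ωB97M-V/def2-TZVP//B3LYP-D3(BJ)/def2-SVP in the gas phase.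

The step leads on to the product. The path has a reaction energy of -18.8 kcal/mol in electronic energy between the minima at the two ends of the path at B3LYP-D3(BJ)/def2-SVP in the gas phase. The step shows a reaction energy of -17.9 kcal/mol in electronic energy between the minima at the two ends of the path at ωB97M-V/def2-TZVP//B3LYP-D3(BJ)/def2-SVP in the gas phase. The two sides show a reaction energy of -17.9 kcal/mol in electronic energy between the separate, relaxed molecules of the two sides at ωB97M-V/def2-TZVP//B3LYP-D3(BJ)/def2-SVP in the gas phase. The blind forecast of -22.0 kcal/mol for the reaction energy in electronic energy between the separate, relaxed molecules of the two sides at ωB97M-V/def2-TZVP//B3LYP-D3(BJ)/def2-SVP in the gas phase lies 4.1 kcal/mol under the calculated value.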